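`[CH:9]#[N+:8][CH2-:4].CN(C)C(=O)[C:1](C)=[CH2:6]`

Two bonds have to be made here, and none has to be broken: C9-C6 forms between the hydrogen-bearing end carbon of one reactant and the methylene end of the alkene, C4-C1 forms between the methylene end of that same reactant and the substituted alkene carbon, and C6-C1 drops to a single bond.

One reactant, `[CH:9]#[N+:8][CH2-:4]`, is a chain of three heavy atoms that carries hydrogen alone as substituent. C9 bears one hydrogen and is joined to N8 by a triple bond as drawn. N8 carries the formal positive charge, and C4, with its two hydrogens, carries the formal negative charge.

The other reactant, `CN(C)C(=O)[C:1](C)=[CH2:6]`, is an alkene with two distinct ends. C6 is a methylene end with two hydrogens. C1 bears no hydrogen and carries two groups: a methyl group and a dimethylamide group, attached through its carbonyl carbon. The amide nitrogen bears two methyl groups of its own and stands two bonds away from C1.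

The product, `CN(C)C(=O)[C@@:1]1(C)[CH2:4][N:8]=[CH:9][CH2:6]1`, is a five-membered ring, and its atoms run C1, C4, N8, C9, C6 around the ring. N8 and C9 are joined by a double bond, and C9 keeps its one hydrogen, so the ring holds an imine. The formal charges of the reactant are gone, and the product is drawn neutral at every atom. C4 is now a ring methylene group between N8 and C1, and C6 is a ring methylene group between C9 and C1. C1 is a quaternary ring carbon, and both of its substituents remain on it, the methyl group and the dimethylamide group. The structure is drawn with one defined configuration at this centre. Every atom of both reactants ends up in this one product.

30 reactions that we have computed ourselves make up a card of this reaction's class: each, as drawn, a 1,3-dipolar cycloaddition of a nitrile ylide to an alkene, each with a path that joins its two ends; all of them are computed here along the path that bonds the substituted carbon of the alkene to the ylide carbon of the dipole, and pair a nitrile ylide with a 1,1-disubstituted alkene or a monosubstituted alkene. At ωB97M-V/def2-TZVP//B3LYP-D3(BJ)/def2-SVP in the gas phase, all energies are electronic; a barrier counts from the separated molecules. Eight of ten barriers of the card lie between -1.1 kcal/mol and 11.5 kcal/mol; the median is 5.5 kcal/mol. With each member left out in turn, the median of the others misses its barrier by 4.8 kcal/mol on the mean and comes within two kcal/mol for 17% of them. Left out in its turn, this reaction is given 5.0 kcal/mol. The calculation gives a barrier of 6.3 kcal/mol. This barrier lies inside the span in which eight of ten of the card's barriers lie. The estimate missed by 1.3 kcal/mol, too low; that is smaller than the card's mean error of 4.8 kcal/mol. At the saddle point, for C9-C6 eight of ten of the card's reactions have 2.30 Å to 2.39 Å, the card estimates 2.34 Å, and the calculation gives 2.37 Å; for C4-C1 eight of ten of the card's reactions have 2.47 Å to 2.79 Å, the card estimates 2.59 Å, and the calculation gives 2.53 Å. As judged by how far its bonds have changed, the saddle point is early.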